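The bonds to be made and broken are read from `[H]/[N:5]=[C:4](\N)[C:3](=O)[CH2:8]O>>N[C:4]1([CH2:8]O)[NH:5][C:3]1=O`. The class of this step gathers steps that start from one molecule, drawn from a public data set and recomputed alike, in each of which, as here, a carbon-carbon bond forms, a carbon-nitrogen bond forms, a carbon-carbon bond breaks and a carbon-nitrogen double bond becomes a single bond. Membership goes by the changing bonds and by which of them share an atom, not by what else the molecule bears; the largest member has 10 non-hydrogen atoms. In this step C8-C4 and C3-N5 form, C8-C3 breaks, and C4-N5 drops to a single bond. The reactant is an open-chain amidine that also carries a ketone. C4 is the amidine carbon: it bears an amino group, is doubly bonded to N5, and is singly bonded to C3. N5 carries one hydrogen. C3 is the ketone carbon, with its oxygen doubly bonded, and it links C4 to C8. C8 is a methylene carbon bearing a hydroxyl group. The reacting atoms are C3, C4, C8 and N5, and at the saddle point they form a ring of four atoms. The product is an aziridinone, a three-membered ring of C3, C4 and N5. C4 is a saturated ring carbon bearing the amino group and the hydroxymethyl group. C3 is a ring carbonyl carbon whose bond to N5 takes the place of the one it had to C8, and N5 is a ring nitrogen between the two carbons. On geometries from B3LYP-D3(BJ)/def2-SVP throughout: electronic energies in the gas phase, with barriers from the minimum at the reactant end of the path. +2.1 kcal/mol: by so much this step's barrier moves from B3LYP-D3(BJ)/def2-SVP, 90.4 kcal/mol, to ωB97M-V/def2-TZVP, 92.5 kcal/mol. For that change the class's median is -0.3 kcal/mol over 101 steps computed alike; eight of ten lie between -3.8 kcal/mol and +4.2 kcal/mol; this step lies inside that span. In the median the class hardly moves, by -0.3 kcal/mol: what matters is the allowance; for a next step computed alike expect the barrier at ωB97M-V/def2-TZVP within 4.5 kcal/mol of its barrier at B3LYP-D3(BJ)/def2-SVP plus the class's median: in the class itself that held for eight of ten or more of the steps. Left as it stands, this step's 90.4 kcal/mol at B3LYP-D3(BJ)/def2-SVP lies 2.1 kcal/mol from its barrier at ωB97M-V/def2-TZVP; the sum with the median, 90.1 kcal/mol, is 2.4 kcal/mol off, within the allowance; for this one step adding the median widens the miss. The 101 steps counted include this step.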